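`CC[n:2]1[n:6][c:5](-c2ccccc2F)[o:7][c:4]1=O`

The bonds we have to break are C5-O7 and N2-C4, in the step we have on the board: `CC[n:2]1[n:6][c:5](-c2ccccc2F)[o:7][c:4]1=O>>CC[N-:2][N+:6]#[C:5]c1ccccc1F.O=[C:4]=[O:7]`. As drawn, from left to right, this step is a loss of carbon dioxide from a 1,3,4-oxadiazol-2(3H)-one to a nitrile imine.

Let us read the left side slowly. The ring has five atoms: N2, N6, C5, O7 and C4. N2 carries the ethyl group, C5 carries the fluorophenyl ring, and C4 carries an oxygen outside the ring. Cut C5-O7 and N2-C4, and C4 leaves with both of its oxygens, while N2, N6 and C5 stay behind as a chain with the ethyl group at one end and the fluorophenyl ring at the other. The drawing gives that chain a negative formal charge on N2 and a positive one on N6. In the chain, C5-N6 rises to a triple bond, and in the small fragment, C4-O7 rises to a double bond.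

So we have two questions for the board. How high is the saddle point between these two ends? And how far does that number differ from one level to the next?

The saddle point and the minima on both sides were optimised at B3LYP-D3(BJ)/def2-SVP, and every other level we use is a single point on those structures. Unless something else is named, an energy here is an electronic energy at B3LYP-D3(BJ)/def2-SVP in the gas phase, and a barrier is counted from the minimum at the reactant end of the path. For this step, the calculation gives a barrier of 53.1 kcal/mol in electronic energy above the minimum at the reactant end of the path at B3LYP-D3(BJ)/def2-SVP in the gas phase. Beside it we write a reaction energy of 40.8 kcal/mol in electronic energy between the minima at the two ends of the path at B3LYP-D3(BJ)/def2-SVP in the gas phase.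

Now we keep the structures and change the level. The next entry on our board is a barrier of 58.0 kcal/mol in electronic energy above the minimum at the reactant end of the path at M06-2X/def2-TZVP//B3LYP-D3(BJ)/def2-SVP in the gas phase. For the two ends, we note a reaction energy of 45.4 kcal/mol in electronic energy between the minima at the two ends of the path at M06-2X/def2-TZVP//B3LYP-D3(BJ)/def2-SVP in the gas phase. With B3LYP-D3(BJ)/def2-SVP as the reference, M06-2X/def2-TZVP//B3LYP-D3(BJ)/def2-SVP gives a barrier, counted from the minimum at the reactant end of the path, that is 4.9 kcal/mol higher, in electronic energy in the gas phase.

One more level remains for the same structures, and it brings a barrier of 57.7 kcal/mol in electronic energy above the minimum at the reactant end of the path at PBE0-D3(BJ)/def2-TZVP//B3LYP-D3(BJ)/def2-SVP in the gas phase. Next to that entry goes a reaction energy of 46.0 kcal/mol in electronic energy between the minima at the two ends of the path at PBE0-D3(BJ)/def2-TZVP//B3LYP-D3(BJ)/def2-SVP in the gas phase. With B3LYP-D3(BJ)/def2-SVP as the reference, PBE0-D3(BJ)/def2-TZVP//B3LYP-D3(BJ)/def2-SVP gives a barrier, counted from the minimum at the reactant end of the path, that is 4.6 kcal/mol higher, in electronic energy in the gas phase.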